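`CC[S@@:1](=O)[O:7][CH2:9][C:6]#[C:2]c1ccccc1F`

Make C2-S1, break C9-O7: that's the task in `CC[S@@:1](=O)[O:7][CH2:9][C:6]#[C:2]c1ccccc1F>>CC[S:1](=O)(=[O:7])[C:2](c1ccccc1F)=[C:6]=[CH2:9]`. As drawn, from left to right, this step is a [2,3] rearrangement of a propargyl sulfinate to an allenyl sulfone.

Note to self, start at the sulfur. In the reactant S1 is bonded to three atoms, namely the ethyl carbon, an oxo oxygen and O7, and the drawing gives it a defined configuration. In the product S1 is bonded to four atoms, namely the ethyl carbon, the oxo oxygen, O7 and C2, and it carries no stereo mark. O7 is a single-bonded bridge between S1 and C9 in the reactant. In the product O7 is a terminal oxygen on S1, and O7-S1 rises to a double bond. C9 is a methylene carbon, joined to O7 and C6 on the left of the arrow. C6-C9 rises to a double bond, and C9 is the methylene end of the product. C2 and C6 are the two alkyne carbons: C2-C6 is a triple bond on the left of the arrow and a double bond on the right. C2 carries a benzene ring with a fluorine on the ring carbon next to the point of attachment, and on the right its three partners are S1, that ring and C6. At the saddle point the reacting atoms form a ring of five atoms: S1, O7, C9, C6 and C2.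

A solvent model enters by single points alone, on the geometries optimised in the gas phase; the zero of every barrier is the reactant at its lowest located minimum; barriers are told in electronic energy, at B3LYP-D3(BJ)/def2-SVP. For this step the calculation gives a barrier of 33.0 kcal/mol in the gas phase and of 32.4 kcal/mol in a conductor-like polarizable continuum model of toluene; that makes a shift of -0.6 kcal/mol. Taking the 85 counted steps of the class together, the barrier shifts by a median of -1.0 kcal/mol, in eight of ten steps by -1.6 kcal/mol to -0.7 kcal/mol; this step, itself not counted, lies above that span. If a further step of this class is in question, its barrier in the gas phase less 1.0 kcal/mol stands for the one in the conductor-like model of toluene, plus or minus 0.6 kcal/mol, the span's greatest distance from the median; no error of a continuum model is in that margin, only the spread of the shift; the margin of this class is larger than half of its median shift (0.6 kcal/mol against 1.0 kcal/mol): in eight of ten counted steps the barrier shifts the same way, by -1.6 kcal/mol at one end and -0.7 kcal/mol at the other, so the class gives the direction and not the size. For the step at hand, 33.0 kcal/mol less 1.0 kcal/mol gives 32.0 kcal/mol; the barrier computed in the conductor-like model of toluene is 32.4 kcal/mol, so that 0.4 kcal/mol lies between the two, inside the margin; with nothing taken off the gap would be 0.6 kcal/mol; a step past the span's end nearer the median may still be inside the margin, which goes by the longer side. A basis as small as def2-SVP describes oxidised sulfur poorly. This step's gas-phase barrier is better taken from ωB97M-V/def2-TZVP, which on the same geometries gives 26.1 kcal/mol.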